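What the forecaster could see was the pair of drawn structures, the list of bonds that change, and the method to be used; what it could not see was any energy, any length, or any bond order of the saddle point. The structures themselves say a good deal. Partner A is `COc1ccc([CH:7]=[N+:4]=[N-:3])cc1`, which bears N3, N4 and C7, and partner B is `[CH:6]#[C:2]Cl`, which bears C2 and C6. The whole change reads `COc1ccc([CH:7]=[N+:4]=[N-:3])cc1.Cl[C:2]#[CH:6]>>COc1ccc([C@H:7]2[N:4]=[N:3][CH:6]=[C:2]2Cl)cc1`. In partner A the carbon C7 bears a hydrogen and the ring that carries a methoxy group at the opposite position, and it is joined through N4 to the terminal nitrogen N3. In partner B the chlorine stands on C2 and a hydrogen on C6. Two new bonds are drawn in the product `COc1ccc([C@H:7]2[N:4]=[N:3][CH:6]=[C:2]2Cl)cc1`: C7-C2 forms, and N3-C6 forms, so a ring of five atoms closes.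

The forecaster reasoned that the methoxy-substituted ring would push electron density toward C7 and raise the filled frontier orbital of partner A. It reasoned that the chlorine would bring down the empty frontier orbital of partner B, so that the interplay of these two orbitals should be the leading one. The forecaster concluded that the barrier should be on the low side for a cycloaddition, though it expected no extreme value from an alkyne with chlorine as its only substituent and a stabilised dipole. On the geometry, the forecaster argued that C7 would be the nucleophilic end of partner A and that C2 would hold the bigger share of the empty orbital. The forecaster therefore pictured a tighter contact between the two carbons than between nitrogen and carbon at the saddle point. As to the look of the transition state, the forecaster judged that it should be central.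

The geometry comes first. The optimised saddle point, in which the reacting atoms make up a ring of five, has C7-C2 at 2.26 Å at the transition state. For this carbon-carbon contact, the forecast of 2.28 Å for C7-C2 was 0.02 Å too long, which counts as a hit. The other new bond is found as N3-C6 at 2.35 Å. The forecast of 2.55 Å for N3-C6 was 0.20 Å too long. For scale, the closed ring shows C7-C2 at 1.50 Å at the product end of the path and N3-C6 at 1.42 Å.

A length alone is a coarse gauge of bonding, and the electronic analysis adds a second one; the bond orders are of Wiberg's kind, in the IAO basis and the charges are IAO charges, at B3LYP-D3(BJ)/def2-SVP. By this gauge the bond order of C7-C2 at the transition state, 0.27, and that of N3-C6, 0.24, are about the same. Charge passes between the fragments as well: partner A has given up 0.15 e of charge at the transition state.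

The energies need a convention: energies are given in electronic energy at ωB97M-V/def2-TZVP//B3LYP-D3(BJ)/def2-SVP in the gas phase, unless something else is named, and a barrier is counted from the complex of the two partners. Across the whole step the calculation gives a reaction energy of -54.6 kcal/mol in electronic energy between the minima at the two ends of the path at ωB97M-V/def2-TZVP//B3LYP-D3(BJ)/def2-SVP in the gas phase. A fragment analysis from the separated molecules is also available, in which the 14.9 kcal/mol of electronic energy to distort partner A, the 11.1 kcal/mol of electronic energy to distort partner B and the electronic interaction energy of -15.1 kcal/mol between them add up to the barrier of 10.9 kcal/mol in electronic energy above the separated molecules at B3LYP-D3(BJ)/def2-SVP in the gas phase. The quantity that was asked for is a barrier in electronic energy above the complex of the two partners at ωB97M-V/def2-TZVP//B3LYP-D3(BJ)/def2-SVP in the gas phase that comes to 18.7 kcal/mol. On this height, the blind forecast of 13.5 kcal/mol for the barrier in electronic energy above the complex of the two partners at ωB97M-V/def2-TZVP//B3LYP-D3(BJ)/def2-SVP in the gas phase was 5.2 kcal/mol too low.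

There remains the question of where the saddle point lies between the two ends of the path. Counted in bond order, the two forming bonds have made 25% of their change in bond order on average at the transition state. The blind forecast that the transition state would be central does not hold: this is an early transition state.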